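Question: how does `C/C=C\NC(=O)O` fall apart into `C/C=C\O` and `N=C=O`, where on the path does the transition state lie, and how high is the barrier?

Start from the structures as drawn, `C/C=[CH:3]\[NH:6][C:7](=O)[OH:5]>>C/C=[CH:3]\[OH:5].O=[C:7]=[NH:6]`. N6 sits between two carbons. One is C3, an alkene carbon whose partner in the double bond carries a methyl group. The other is C7, the carbon of the carbamic acid group, which bears a doubly bonded oxygen and the hydroxyl oxygen O5. To reach the products, C3-O5 forms, N6-C3 breaks and C7-O5 breaks. The hydroxyl group therefore moves from C7 to C3 and keeps its hydrogen. The reacting atoms C3, N6, C7 and O5 form a ring of four atoms at the transition state.

From the structures alone, a forecaster reasoned that a rearrangement through four centres should be costly, because the orbitals would align poorly in such an array. The forecaster thought that the substituents would give some help only, and that giving up the delocalisation of the nitrogen lone pair would add to the cost. It reasoned that this lone pair would leave C3 with partial positive character, so O5 should be drawn to C3 while the bond from C3 to nitrogen lengthens. The bond from O5 to C7 was expected to loosen only afterwards, as the isocyanate builds up. The forecaster judged that the products would be the less stable side, yet it expected a single saddle point lying in the middle of the path.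

Now follow the path from the reactant end. Two conventions are needed. For the energies, unless something else is named, an energy here is an electronic energy at B3LYP-D3(BJ)/def2-SVP in the gas phase, and a barrier is counted from the minimum at the reactant end of the path. For the bonding, the charges are IAO charges and the bond orders are of Wiberg's kind, in the IAO basis.

The place to look at the start of the stretch is the gap between O5 and C3, set against the two bonds that will be given up: at 2% of the stretch of the path in which the bonds change the electronic energy at B3LYP-D3(BJ)/def2-SVP in the gas phase is 24.4 kcal/mol above the minimum at the reactant end of the path, with C3-O5 at 2.22 Å (bond order 0.03), N6-C3 at 1.46 Å (0.98), C7-O5 at 1.38 Å (0.97).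

Next, look at the same three contacts at the top of the energy profile. There, at 49% of that stretch the energy is 85.0 kcal/mol, with C3-O5 at 1.66 Å (bond order 0.61), N6-C3 at 1.87 Å (0.46), C7-O5 at 1.61 Å (0.59). Regarding the location of the saddle point, the transition state comes at 48% of the stretch of the path in which the bonds change. The blind forecast that the transition state would be central holds: judged by how far the bond changes have come, the transition state is central.

What of the sequence of the bond changes? For the two bonds at C3 the calculation finds that along the path C3-O5 and N6-C3 change together. The midpoints of the changes can be given bond by bond: C3-O5 reaches half of its change at 46% of the stretch of the path in which the bonds change, and N6-C3 reaches half of its change at 47% of that stretch. For the third bond, C7-O5 reaches half of its change at 54% of that stretch. On the two bonds at oxygen, the blind forecast that C3-O5 would change before C7-O5 along the path has the numbers leaning in its favour: they put C3-O5 ahead, though not by enough on every measure for a firm call. As to the number of stages, the forecast that the path would run in one stage holds: the path runs in one stage.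

What remains is the height of the climb. The path itself has a barrier of 85.0 kcal/mol in electronic energy above the minimum at the reactant end of the path at B3LYP-D3(BJ)/def2-SVP in the gas phase. A single-point energy on the same geometries yields a barrier of 84.8 kcal/mol in electronic energy above the minimum at the reactant end of the path at ωB97M-V/def2-TZVP//B3LYP-D3(BJ)/def2-SVP in the gas phase. The blind forecast of 55.0 kcal/mol for the barrier in electronic energy above the minimum at the reactant end of the path at B3LYP-D3(BJ)/def2-SVP in the gas phase was 30.0 kcal/mol too low.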